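`CO[C:7]1=[C:8](Cl)[CH2:9][O:6][C:2](=O)[CH2:3]1>>CO[C:7]([C:8](Cl)=[CH2:9])=[CH2:3].O=[C:2]=[O:6]`

`COC(=O)C[C:7]1=[C:8](Cl)[CH2:9][O:6][C:2](=O)[CH2:3]1>>COC(=O)C[C:7]([C:8](Cl)=[CH2:9])=[CH2:3].O=[C:2]=[O:6]`

Each of the two reactions drawn here, read from left to right, is a retro-hetero-Diels-Alder loss of carbon dioxide from a 3,6-dihydro-2-pyranone to a diene.

One group separates the two starting materials: the methoxy member carries a methoxy group on C7, and the (methoxycarbonyl)methyl member carries on that same carbon a methylene bearing a methyl ester. The rest of the drawing is shared. Each molecule is a six-membered lactone, its ring running C2, C3, C7, C8, C9, O6 and back to C2. C2 is the carbonyl carbon, O6 the ring oxygen, C3 and C9 are ring methylenes, and C7 and C8 share the ring double bond, with a chlorine on C8.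

In both reactions two ring bonds break, C3-C2 and C9-O6, and no link forms between atoms not already bonded. Along the ring, C3-C7 rises to a double bond, C7-C8 drops to a single bond, C8-C9 rises to a double bond, and O6-C2 rises to a double bond. The changed group sits on C7, which is bonded to C3, one end of the breaking C3-C2 bond; C7 itself is an end of neither breaking bond. Each ring comes apart into carbon dioxide, built from C2 and O6, and a chlorinated diene with C3 and C9 as its terminal methylenes, the chlorine on C8 and the changed group still on C7.

Either member's barrier starts from the reactant at its lowest located minimum; all barriers here are electronic energies in the gas phase; each structure is the one optimised at B3LYP-D3(BJ)/def2-SVP, whatever the level of its energy; at 1.0 kcal/mol or less a gap counts as too close to call.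

The barriers at B3LYP/def2-SVP are 33.3 kcal/mol for the methoxy member and 44.2 kcal/mol for the (methoxycarbonyl)methyl member; between the two lies a gap of 10.9 kcal/mol, the methoxy member being the lower.

The methoxy member comes to a barrier of 32.5 kcal/mol at B3LYP-D3(BJ)/def2-SVP, the (methoxycarbonyl)methyl member to one of 41.1 kcal/mol; between the two lies a gap of 8.6 kcal/mol, the methoxy member being the lower.

From B3LYP/def2-SVP to B3LYP-D3(BJ)/def2-SVP the methoxy member's barrier moves by -0.8 kcal/mol and the (methoxycarbonyl)methyl member's by -3.1 kcal/mol: the gap (the (methoxycarbonyl)methyl member's barrier less the methoxy member's) goes from +10.9 kcal/mol to +8.6 kcal/mol and so moves by 2.3 kcal/mol.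

Among 387 counted pairs that 306 reactions of the class form, the median size of a barrier's move is 0.9 kcal/mol, that of a gap's move 0.4 kcal/mol; 1.0 kcal/mol or less holds for eight of ten gaps; the order that is called at B3LYP/def2-SVP, in 253 pairs, stands at B3LYP-D3(BJ)/def2-SVP in 236, is turned round in none and is too close to call in 17; the count holds this pair too.

Turning to a further pair of the class, what the gap is at B3LYP/def2-SVP serves as the estimate at B3LYP-D3(BJ)/def2-SVP, and 1.0 kcal/mol is what eight of ten keep within; a single barrier is another matter: its median move, 0.9 kcal/mol, is at least twice the gap's, 0.4 kcal/mol; what is counted is how the change of level carries through a pair, not the error of either level.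

This pair's own move of the gap, 2.3 kcal/mol, lies beyond the 1.0 kcal/mol of eight in ten; and the order stands: the lower barrier is the methoxy member's at B3LYP/def2-SVP and at B3LYP-D3(BJ)/def2-SVP.

How often such an estimate holds was counted on some computed cases of the class; for further cases it may hold less often.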